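`CO[CH:5]=[C:1]=O.CC(C)C=[C:7]=[O:9]`

The methoxy group sits directly on C5, the terminal carbon of one ketene, and C1 is that ketene's central carbon. In the partner ketene the isopropyl group sits on the terminal carbon, one atom away from C7, the central carbon, and O9 is the oxygen on C7. The reaction as drawn: `CO[CH:5]=[C:1]=O.CC(C)C=[C:7]=[O:9]>>CO[C@H:5]1[C:1](=O)[O:9]/[C:7]1=C\C(C)C`. C5-C7 forms and C1-O9 forms in the same step. C5-C1 drops to a single bond, and C7-O9 drops to a single bond. The product carries a four-membered ring.

As drawn, from left to right, this step is a [2+2] cycloaddition of two ketenes to a 4-alkylidene beta-lactone (the diketene type).

The forecaster mistakenly credited the methoxy group with making C5 the nucleophilic end of its ketene, a polarity that in fact comes from the ketene oxygen on C1, and it thought C7 would be the electrophilic partner for that end. It thought the alkyl branch would change reactivity only mildly. The forecaster expected the methoxy group to lower the barrier relative to unsubstituted ketene dimerization. It reasoned that the two ketenes would be complementary.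

So how high is the saddle point? A note on bookkeeping before any energy: barriers are counted from the separated molecules; unless something else is named they are given in electronic energy, in the gas phase, at ωB97M-V/def2-TZVP//B3LYP-D3(BJ)/def2-SVP. Starting from the bare electronic energy, the calculation gives a barrier of 14.8 kcal/mol in electronic energy above the separated molecules at ωB97M-V/def2-TZVP//B3LYP-D3(BJ)/def2-SVP in the gas phase. On that height, the blind forecast of 23.0 kcal/mol for the barrier in electronic energy above the separated molecules at ωB97M-V/def2-TZVP//B3LYP-D3(BJ)/def2-SVP in the gas phase came out 8.2 kcal/mol too high.

Now up the ladder of energy kinds. Next stands a barrier of 16.0 kcal/mol in electronic energy with zero-point energy above the separated molecules at ωB97M-V/def2-TZVP//B3LYP-D3(BJ)/def2-SVP in the gas phase. The ladder continues with a barrier of 15.6 kcal/mol in enthalpy above the separated molecules at ωB97M-V/def2-TZVP//B3LYP-D3(BJ)/def2-SVP in the gas phase. After that comes a barrier of 28.2 kcal/mol in free energy (harmonic, 1 atm) above the separated molecules at ωB97M-V/def2-TZVP//B3LYP-D3(BJ)/def2-SVP in the gas phase. The treatment of low modes after Grimme places each vibration's entropy between that of a harmonic oscillator and that of a free rotor, the softer the vibration the closer to the rotor, while zero-point energy and enthalpy stay harmonic. That treatment yields a barrier of 29.0 kcal/mol in free energy (low modes after Grimme, 1 atm) above the separated molecules at ωB97M-V/def2-TZVP//B3LYP-D3(BJ)/def2-SVP in the gas phase. The standard state is the remaining switch, and the harmonic route ends at a barrier of 26.3 kcal/mol in free energy (harmonic, 1 M) above the separated molecules at ωB97M-V/def2-TZVP//B3LYP-D3(BJ)/def2-SVP in the gas phase. The low-mode route ends at a barrier of 27.1 kcal/mol in free energy (low modes after Grimme, 1 M) above the separated molecules at ωB97M-V/def2-TZVP//B3LYP-D3(BJ)/def2-SVP in the gas phase.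

Now the level of theory, with the geometries untouched. The barrier in electronic energy above the separated molecules in the gas phase, always with the saddle point and the minima on both sides as optimised at B3LYP-D3(BJ)/def2-SVP, comes to 12.1 kcal/mol at B3LYP-D3(BJ)/def2-SVP, 15.8 kcal/mol at M06-2X/def2-TZVP, 16.1 kcal/mol at ωB97X-D/def2-TZVP and 14.8 kcal/mol at ωB97M-V/def2-TZVP. Going from B3LYP-D3(BJ)/def2-SVP to M06-2X/def2-TZVP//B3LYP-D3(BJ)/def2-SVP, in electronic energy in the gas phase, raises the barrier, counted from the separated molecules, by 3.7 kcal/mol. Likewise, going from B3LYP-D3(BJ)/def2-SVP to ωB97X-D/def2-TZVP//B3LYP-D3(BJ)/def2-SVP, in electronic energy in the gas phase, raises the barrier, counted from the separated molecules, by 4.0 kcal/mol.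

Continuum solvent is the remaining variable. Going from the gas phase to a conductor-like polarizable continuum model of acetonitrile at B3LYP-D3(BJ)/def2-SVP, in electronic energy, lowers the barrier, counted from the separated molecules, by 1.3 kcal/mol. With the other model of that solvent, going from the gas phase to the SMD (solvation model based on density) continuum model of acetonitrile at B3LYP-D3(BJ)/def2-SVP, in electronic energy, lowers the barrier, counted from the separated molecules, by 2.1 kcal/mol. For the second solvent, going from the gas phase to a conductor-like polarizable continuum model of toluene at B3LYP-D3(BJ)/def2-SVP, in electronic energy, moves the barrier, counted from the separated molecules, by 0.7 kcal/mol, which counts as about the same. And with its other model, going from the gas phase to the SMD (solvation model based on density) continuum model of toluene at B3LYP-D3(BJ)/def2-SVP, in electronic energy, moves the barrier, counted from the separated molecules, by 0.9 kcal/mol, which counts as about the same.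

What about where the step leads? For the reaction energy, the forecaster reasoned that turning two cumulene pi bonds into two sigma bonds would pay strongly. It thought the four-membered ring would give part of that back, and it thought the product would lose the conjugation of the enol ether. The net should still be clearly downhill.

The step delivers a reaction energy in electronic energy between the minima at the two ends of the path at ωB97M-V/def2-TZVP//B3LYP-D3(BJ)/def2-SVP in the gas phase that comes to -36.7 kcal/mol. It also shows a reaction energy in electronic energy between the minima at the two ends of the path at B3LYP-D3(BJ)/def2-SVP in the gas phase that comes to -34.1 kcal/mol. The calculation adds a reaction energy in electronic energy between the separate, relaxed molecules of the two sides at ωB97M-V/def2-TZVP//B3LYP-D3(BJ)/def2-SVP in the gas phase that comes to -39.2 kcal/mol. The blind forecast of -24.0 kcal/mol for the reaction energy in electronic energy between the separate, relaxed molecules of the two sides at ωB97M-V/def2-TZVP//B3LYP-D3(BJ)/def2-SVP in the gas phase came out 15.2 kcal/mol too high.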